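Student: How close can someone get to the barrier and the look of the transition state for this cyano shift when nothing but the drawn structures is at hand?

Let us begin with what the forecaster could see. It had the reactant `N#[C:9][O:3]C[C:5](O)=[O:8]`, the product `N#[C:9][O:8][C:5]1(O)C[O:3]1`, the bonds that change, and the method that was going to be used. It saw no energy, no distance and no bond order. Everything it said had to come from the drawings.

The drawings say this much. In the reactant the cyano carbon C9 hangs on the ether oxygen O3, and O3 is joined through a methylene group to the carboxyl carbon C5, which carries a hydroxyl group and the carbonyl oxygen O8. In the product C9 sits on O8, and O3 is bonded to C5, so that C5, the methylene carbon and O3 make a ring of three atoms as drawn. O3-C9 breaks. C9-O8 forms, and C5-O3 forms too. C5-O8 drops to a single bond.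

From here the forecaster reasoned toward its guesses. It pictured O8 attacking the cyano carbon while the released O3 would add to C5. The forecaster argued that the product gives up the carbonyl bond and the delocalization of the acid, and that it would therefore lie well above the reactant. From that the forecaster inferred that the transition state should look like the product, that is, late. The forming ring bond was expected to be already fairly short and the breaking bond to the cyano carbon already considerably stretched. The forecaster thought that the tight ring of reacting atoms would add to the cost, and it reasoned that an unassisted migration that also builds a small ring should have a high barrier.

Now to the calculation, starting with the geometry of the saddle point. O3, C9, O8 and C5 form a ring of four atoms there, and the structure has a single imaginary frequency of 413i cm-1. The ring-closing contact comes out as a C5-O3 distance of 2.03 Å at the transition state. The forecast of 1.80 Å for C5-O3 is 0.23 Å shorter than the calculated value. For reference, the finished bond shows a C5-O3 distance of 1.37 Å at the product end of the path.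

The next bond to ask about is the one that lets the cyano group go. It starts from an O3-C9 distance of 1.29 Å at the reactant end of the path, and the optimised saddle point has an O3-C9 distance of 1.96 Å at the transition state. On this distance, the forecast of 1.95 Å for O3-C9 is 0.01 Å shorter than the calculated value and counts as a hit. The motion along the imaginary mode can be divided among the bonds: of the stretching of the three forming and breaking bonds in the imaginary mode, O3-C9 makes up 73%.

The third contact is the new link to O8, found as a C9-O8 distance of 1.39 Å at the transition state, and C9-O8 at the transition state, 1.39 Å, is shorter than C5-O3, 2.03 Å.

How far has each bond come? A word on the measures: charges are IAO charges and bond orders are Wiberg bond orders in the IAO basis, at B3LYP-D3(BJ)/def2-SVP. In these terms C5-O3 has covered 26% of the way to its product bond order at the transition state, while C9-O8 has covered 78% of the way to its product bond order. For the breaking bond, O3-C9 has covered 73% of the way to its product bond order. As for the sequence, along the path C5-O3 lags behind O3-C9, and along the path C9-O8 changes before C5-O3. The charges move with the cyano group: the calculation finds O3 with a charge of -0.27 e at the reactant end of the path and O3 with a charge of -0.53 e at the transition state, and for the other oxygen O8 with a charge of -0.41 e at the reactant end of the path and O8 with a charge of -0.24 e at the transition state. Averaged over the bonds, the three forming and breaking bonds have made 59% of their change in bond order on average. Where that places the saddle point on the path: the blind forecast that the transition state would be late does not hold: the saddle point is central.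

The energies remain. Their convention is said once: what follows is electronic energy at ωB97M-V/def2-TZVP on geometries from B3LYP-D3(BJ)/def2-SVP in the gas phase wherever nothing else is named, with each barrier counted from the minimum at the reactant end of the path. The product end gives a reaction energy in electronic energy between the minima at the two ends of the path at ωB97M-V/def2-TZVP//B3LYP-D3(BJ)/def2-SVP in the gas phase that comes to 32.7 kcal/mol. The climb to the saddle point comes out as a barrier of 79.6 kcal/mol in electronic energy above the minimum at the reactant end of the path at ωB97M-V/def2-TZVP//B3LYP-D3(BJ)/def2-SVP in the gas phase. The blind forecast of 55.0 kcal/mol for the barrier in electronic energy above the minimum at the reactant end of the path at ωB97M-V/def2-TZVP//B3LYP-D3(BJ)/def2-SVP in the gas phase lies 24.6 kcal/mol under the calculated value.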